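A: The reaction as drawn: `c1[c:7]c(OC[CH:9]=[CH2:4])c(OC)cc1[C@H]1Oc2c(cc(cc2)Br)[C@@H]1C>>c1(cc2[C@@H]([C@H](Oc2cc1)c1cc(OC)c2[c:7]([C@@H:9](CO2)[CH2:4])c1)C)Br`. One bond has to form, C9-C7, between the radical carbon C7 of the aromatic ring and the inner alkene carbon C9.

B: And what has to break?

A: No bond breaks outright. C4-C9 falls to a single bond, and in the product the terminal methylene carbon C4 carries the unpaired electron.

B: Which groups sit around the reacting atoms?

A: One ring neighbour of C7 carries only hydrogen. The other bears an oxygen, and that oxygen is joined through a methylene group to C9. A methoxy group stands on the next ring carbon.

B: Then give the step its name.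

A: The step is an attack of an aryl radical on an allyl group that makes a five-membered ring.

B: How close are C7 and C9 at the saddle point, and how far has C4-C9 stretched there?

A: The optimised structure has a C9-C7 length of 2.32 Å in the transition structure and a C4-C9 distance of 1.34 Å in the transition state.

B: And the pictures on either side?

A: The calculation finds a C4-C9 length of 1.32 Å at the start of the path and a C4-C9 distance of 1.48 Å at the product end of the path; the new bond has a C9-C7 separation of 1.52 Å at the product end.

B: What is the barrier, then?

A: The energies and structures are those of OrbMol v2, a neural network potential. For the energies, barriers start from the minimum on the reactant side, as gas-phase electronic energy. This step has a barrier of 2.6 kcal/mol. The path started from a single initial conformer.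

B: And where does the step finish?

A: It comes out with a -34.1 kcal/mol reaction energy, from start to end of the path. The potential imitates ωB97M-V in def2-TZVPD.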